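Which bonds have to be made and broken in `CO[B:8](OC)[CH2:7]/[CH:1]=[CH:5]/Cl.FC[CH:9]=[O:3]>>CO[B:8](OC)[O:3][C@H:9](CF)[C@@H:5](Cl)[CH:1]=[CH2:7]`? Two new bonds form, C5-C9 and B8-O3, and one bond breaks, C7-B8.

As drawn, from left to right, this step is an allylboration of an aldehyde.

What are the two molecules that meet here? One partner, `CO[B:8]([CH2:7]/[CH:1]=[CH:5]/Cl)OC`, is built around the boron atom B8, which carries two methoxy groups and the methylene carbon C7. C7 is joined to C1, and C1 is joined by a double bond to C5. C5 stands at the end of this three-carbon chain and carries a chlorine atom and one hydrogen. The other partner, `[O:3]=[CH:9]CF`, is fluoroacetaldehyde. Its carbon C9 carries the doubly bonded oxygen O3, one hydrogen and a fluoromethyl group.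

What happens to the bonds that stay in place? C1-C7 rises to a double bond. C5-C1 drops to a single bond. O3-C9 drops to a single bond. The double bond of the chain thus ends up at its other end, and the aldehyde group is gone.

What does the product look like? In `[CH2:7]=[CH:1][C@H:5](Cl)[C@@H:9](CF)[O:3][B:8](OC)OC` the oxygen O3 links C9 to the boron atom B8. B8 keeps both methoxy groups, so it now carries three oxygen atoms and no carbon. C9 carries O3, one hydrogen, the fluoromethyl group and C5. C5 carries the chlorine atom, one hydrogen, C9 and C1. C1 and C7 make up a vinyl group at the end of the molecule. C5 and C9 are both drawn as stereocentres.

Which groups sit on or next to the reacting atoms? The chlorine atom sits on C5, the carbon that gains the new bond to C9, and it stays there throughout. The fluorine atom sits one carbon away from C9, on the fluoromethyl group. The two methoxy groups sit on B8. C1 and C7 bear hydrogen atoms alone.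

What shape do the reacting atoms take at the saddle point? Read around in turn, C5, C9, O3, B8, C7 and C1 close on themselves. In the calculation these reacting atoms form a ring of six atoms at the saddle point, in the shape of a boat.

Energies are electronic, at B3LYP-D3(BJ)/def2-SVP in the gas phase, counted from the complex of the two partners; how far a bond has come means the share made of its change in Wiberg bond order between the path's two ends. This step's barrier is 16.4 kcal/mol and its reaction energy -35.2 kcal/mol. At the saddle point C5-C9 measures 2.24 Å (bond order 0.31), B8-O3 measures 1.57 Å (bond order 0.68) and C7-B8 measures 1.79 Å (bond order 0.64).

There the three forming and breaking bonds have come 42% of their way on the mean; in its class, 67 steps computed alike, the median is 38% and eight of ten lie between 29% and 45%: this step lies inside that span. These steps split at their median reaction energy, -36.4 kcal/mol: the more downhill half has its saddle points at a median of 34%, the other half at 43%: in this class the bonds have come less far at the saddle points of the more downhill steps; this step is of the less downhill half. Its class beside two others computed alike, in the order of their median reaction energies; each gives that median and the median of how far the bonds have come at the saddle points: this step's class, 67 steps: -36.4 kcal/mol, 38%; a transfer of two hydrogens from an amine borane to an imine, 36 steps: -19.1 kcal/mol, 38%; a cheletropic loss of sulfur dioxide from a 3-sulfolene to a diene, 408 steps: +1.1 kcal/mol, 54%. Eight of ten or more of the steps of this step's class keep within 9 points of its median; allow for as much on a next step of the class; less far the more downhill that next step is. At the more reliable ωB97M-V/def2-TZVP the median reaction energy for the cheletropic loss of sulfur dioxide from a 3-sulfolene to a diene would be about +14 kcal/mol in place of +1.1 kcal/mol.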